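`CC[C:2]#[N+:1][CH2-:3].C[CH:9]=[O:5]`

What changes in this ring closure, you ask, when the group on C2 is swapped for another?

Let us take it slowly and begin with the drawing, looking at what sits on each atom that reacts. Here is the ethyl member as written: `CC[C:2]#[N+:1][CH2-:3].C[CH:9]=[O:5]>>CC[C:2]1=[N:1][CH2:3][O:5][C@H:9]1C`. One reactant is a short chain running C2, N1, C3. C2 carries the ethyl group, N1 in the middle has the formal positive charge, and C3 is a methylene end with the formal negative charge. The other reactant is `C[CH:9]=[O:5]`, in which C9 carries a methyl group and one hydrogen and is doubly bonded to O5. That second molecule is the same in all four members.

What do the members share? Two bonds form, C2-C9 and C3-O5, while N1-C2 drops from a triple to a double bond and C9-O5 drops to a single bond. The two ends of the chain reach the two atoms of the carbonyl group, carbon to carbon and methylene end to oxygen. The product as drawn, `CC[C:2]1=[N:1][CH2:3][O:5][C@H:9]1C`, is a five-membered ring holding one nitrogen and one oxygen. Walk round it and you meet C2, C9, O5, C3, N1 and then C2 again.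

Now look at what differs. The ethyl member starts from `[CH2-:3][N+:1]#[C:2]CC`, the hydrogen member from `[CH:2]#[N+:1][CH2-:3]`, the 4-fluorophenyl member from `[CH2-:3][N+:1]#[C:2]c1ccc(F)cc1` and the methyl member from `[CH2-:3][N+:1]#[C:2]C`. C2 is one end of the new bond C2-C9. The group that varies stands directly on that reacting atom, and it stays there in the products, as `C[C@H]1C=NCO1`, `C[C@@H]1OCN=C1c1ccc(F)cc1` and `CC1=NCO[C@H]1C` show. Nothing else in the drawings changes.

The four can be sorted by what is attached to C2. The ethyl and methyl members join it to a saturated carbon. The 4-fluorophenyl member joins it to a ring carbon, with the fluorine on the ring carbon opposite that point of attachment. The hydrogen member has no second carbon on C2 at all. Keep those three groupings at hand.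

Two questions are now open. How high is the barrier for each group? And which other quantity changes from member to member alongside it? We can take the quantities one at a time.

A word on the energies comes first: the level is ωB97M-V/def2-TZVP//B3LYP-D3(BJ)/def2-SVP in the gas phase and the energies are given in electronic energy, unless something else is named; a barrier is counted from the separated molecules.

How high, then, is the climb from the two separate molecules? For these four reactions, in rising order of the barrier in electronic energy above the separated molecules at ωB97M-V/def2-TZVP//B3LYP-D3(BJ)/def2-SVP in the gas phase: the ethyl member, 0.6 kcal/mol, and the methyl member, 0.9 kcal/mol, and the 4-fluorophenyl member, 1.2 kcal/mol, about the same; the hydrogen member, 2.6 kcal/mol. Between them the four members cover a range of 2.0 kcal/mol between the lowest and the highest value of the barrier in electronic energy above the separated molecules at ωB97M-V/def2-TZVP//B3LYP-D3(BJ)/def2-SVP in the gas phase in the series.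

Start the comparison with the overall step. How much energy lies between the two sides of the equation? Setting the ring against its two starting molecules, in rising order of the reaction energy in electronic energy between the separate, relaxed molecules of the two sides at ωB97M-V/def2-TZVP//B3LYP-D3(BJ)/def2-SVP in the gas phase: the ethyl member, -63.1 kcal/mol, and the methyl member, -63.1 kcal/mol, about the same; the 4-fluorophenyl member, -61.9 kcal/mol; the hydrogen member, -60.6 kcal/mol.

Next we go to the top of the climb, and there one definition is needed: by bond order is meant the Wiberg bond order in the IAO basis, by charge the IAO charge, at B3LYP-D3(BJ)/def2-SVP. Where on the path does the saddle point stand? As for its place, the transition state is early in all four members.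

Which of the two new bonds has come further at that point? At the transition state of the ethyl member, C2-C9 is further along than C3-O5, and at the transition state of the methyl member, C2-C9 is further along than C3-O5. At the transition state of the 4-fluorophenyl member, C3-O5 is less advanced than C2-C9.

Now take the distances one bond at a time, beginning with the bond at the position that varies. The optimised structures have C2-C9 at 2.11 Å at the transition state of the ethyl member and C2-C9 at 2.10 Å at the transition state of the hydrogen member. For the other two members the calculation has C2-C9 at 2.13 Å at the transition state of the 4-fluorophenyl member and C2-C9 at 2.11 Å at the transition state of the methyl member.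

And what about the new bond at the methylene end? Across the series, in rising order of the length of C3-O5 at the transition state: the hydrogen member, 2.39 Å, and the 4-fluorophenyl member, 2.41 Å, about the same; the ethyl member, 2.48 Å, and the methyl member, 2.48 Å, about the same.

One quantity remains, the charge, and the natural place to ask about it is the atom that carries the varied group. Put the three groupings from the drawings next to it as you read. What does that atom hold at the saddle point? Over the four members, in rising order of the charge on C2 at the transition state: the hydrogen member, -0.09 e; the 4-fluorophenyl member, 0.04 e; the ethyl member, 0.07 e, and the methyl member, 0.07 e, about the same.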